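I begin with what the forecaster had. It saw the structures, the bonds that change, the level and the medium. It saw no number of the calculation. I start from the same place, with the drawing: `c1co[c:4]([B:6]2OCCO2)c1.C1CC1[C:5](=[O:1])[OH:3]>>c1co[cH:4]c1.C1CO[B:6]([O:1][C:5](C2CC2)=[O:3])O1`.

As drawn, from left to right, this step is a protonolysis of a carbon-boron bond by a carboxylic acid through a six-membered ring.

Partner A is `c1co[c:4]([B:6]2OCCO2)c1`, which bears C4 and B6, and partner B is `[O:1]=[C:5]([OH:3])C1CC1`, which bears O1, O3, C5 and H3.

I read the drawing atom by atom. In partner A, B6 sits on C4 of the furan ring. B6 also sits in a five-membered ring with two oxygens. In partner B, C5 carries the cyclopropyl group, the double-bonded O1 and O3. H3 sits on O3. Now the changes. B6-O1 forms and C4-H3 forms. B6-C4 breaks and H3-O3 breaks. C5-O1 drops to a single bond, and O3-C5 rises to a double bond. That is all the drawing gives me.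

Now I follow the forecaster. It pictured O1 attacking the empty orbital on B6. It expected H3 to pass from O3 to C4 during that attack. The forecaster reasoned that the ring carbon C4 should accept the proton readily. It also thought the diol ester would temper the Lewis acidity of B6. The forecaster argued that no solvent would be there to ease the charge separation. It judged that these features would fix the height of the barrier. The forecaster expected B6-O1 to be on its way to forming at the transition state. It expected C4-H3 to be partly formed there. The forecaster concluded that this balanced picture should place the transition state centrally.

So three questions stand open: the height, the two new bonds, the look of the saddle point. I take them in that order.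

Height comes next, and I fix the ground for it: here the level is PBE0-D3(BJ)/def2-SVP//B3LYP-D3(BJ)/def2-SVP in the gas phase, energies are told in electronic energy and a barrier is measured from the separated molecules, save where something else is named. In the calculation, one set of structures, the saddle point and the minima on both sides as optimised at B3LYP-D3(BJ)/def2-SVP, gives a barrier in electronic energy above the separated molecules in the gas phase of 8.6 kcal/mol at B3LYP-D3(BJ)/def2-SVP, 15.6 kcal/mol at M06-2X/6-311+G(d,p), 17.2 kcal/mol at ωB97X-D/6-311+G(d,p), 17.1 kcal/mol at ωB97X-D/def2-TZVP and 6.0 kcal/mol at PBE0-D3(BJ)/def2-SVP. The blind forecast of 28.0 kcal/mol for the barrier in electronic energy above the separated molecules at PBE0-D3(BJ)/def2-SVP//B3LYP-D3(BJ)/def2-SVP in the gas phase lies 22.0 kcal/mol over the calculated value.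

I note the whole step too. Between its two sides the calculation has a reaction energy of -12.1 kcal/mol between the separate, relaxed molecules of the two sides, in electronic energy at PBE0-D3(BJ)/def2-SVP//B3LYP-D3(BJ)/def2-SVP in the gas phase.

What does reaching the saddle point cost each partner? The electronic distortion energy of partner A at B3LYP-D3(BJ)/def2-SVP in the gas phase, 44.6 kcal/mol, is larger than that of partner B, 36.0 kcal/mol. Against that stands an electronic interaction energy of -71.9 kcal/mol between the two distorted partners at the transition state at B3LYP-D3(BJ)/def2-SVP in the gas phase. Which pair of frontier orbitals sits closer? The gap from the HOMO of partner B to the LUMO of partner A at B3LYP-D3(BJ)/def2-SVP, 7.1 eV, is larger than the gap from the HOMO of partner A to the LUMO of partner B at B3LYP-D3(BJ)/def2-SVP, 6.5 eV.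

Now the saddle point itself. It is a true one, with a single imaginary frequency of 979i cm-1. Which atoms carry that motion? Of the stretching of the four forming and breaking bonds in the imaginary mode, H3-O3 makes up 50%. On the carbon side, of the stretching of the four forming and breaking bonds in the imaginary mode, C4-H3 makes up 49%.

I go to the new bond at boron. The optimised structure has a B6-O1 distance of 1.54 Å at the transition state, and then a B6-O1 distance of 1.38 Å at the product end of the path. The blind forecast of 1.62 Å for B6-O1 at the transition state is 0.08 Å longer than the calculated value and counts as a hit.

Now the new bond at carbon. Here I read a C4-H3 distance of 1.33 Å, and then a C4-H3 distance of 1.09 Å at the product end of the path. The blind forecast of 1.42 Å for C4-H3 at the transition state is 0.09 Å longer than the calculated value and counts as a hit.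

The two bonds that break are next. At boron the computed path opens with a B6-C4 distance of 1.55 Å at the reactant end of the path, and then comes a B6-C4 distance of 1.70 Å at the transition state. At oxygen it opens with an H3-O3 distance of 0.98 Å at the reactant end of the path, and then comes an H3-O3 distance of 1.28 Å at the transition state.

Lengths alone leave the last question open. How far has each bond come? I need a yardstick: by bond order is meant the Wiberg bond order in the IAO basis, by charge the IAO charge, at B3LYP-D3(BJ)/def2-SVP. For the new bonds, the bond order of B6-O1 at the transition state, 0.71, is larger than that of C4-H3, 0.42. For the old ones, the bond order of B6-C4 at the transition state, 0.69, is larger than that of H3-O3, 0.38. Now I turn those into progress. B6-O1 stands at 69% of its change in bond order at the transition state, and C4-H3 stands at 44% of its change in bond order. On the breaking side, B6-C4 stands at 30% of its change in bond order, and H3-O3 stands at 53% of its change in bond order. On average the four forming and breaking bonds stand at 49% of their change in bond order. The calculation also assigns a synchronicity of 0.84 at the transition state. The blind forecast that the transition state would be central holds: the saddle point is central.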